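In `CC(C)(C)C[C:9]#[CH:3].C[S:8][OH:4]>>CC(C)(C)C/[CH:9]=[CH:3]/[S@:8](C)=[O:4]`, the bonds to be made are C9-H4 and C3-S8, and the bond to be broken is O4-H4. The step drawn here, read from left to right, is a syn addition of a sulfenic acid to an alkyne over five centres, giving the vinyl sulfoxide.

What are the two molecules? The one on the left, `[CH:3]#[C:9]CC(C)(C)C`, is a terminal alkyne, with C3 at the open end of the triple bond and C9 as its inner carbon. The other, `C[S:8][OH:4]`, is the sulfenic acid: S8 carries a methyl group and O4, and O4 carries H4.

What sits at the reacting atoms? C3 bears one hydrogen. C9 bears a methylene group, and that methylene group is joined to a tert-butyl group.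

What does the product carry at these atoms? In `C[S@:8](=[O:4])/[CH:3]=[CH:9]/CC(C)(C)C`, C9-C3, a triple bond in the alkyne, is a double bond, and each of its two carbons bears one hydrogen. S8 and the methylene group stand trans across it. O4 has no hydrogen and is double-bonded to S8. S8, with its methyl group, O4 and C3, is drawn as a stereocentre of one defined configuration.

The level is B3LYP-D3(BJ)/def2-SVP throughout, and the kind of energy is electronic; nothing was optimised in a solvent model: the gas-phase geometries are kept, and the energy in such a model is computed on them as they are; a barrier is counted from the separated molecules.

This step's barrier stands at 10.8 kcal/mol in the gas phase and at 13.8 kcal/mol in a conductor-like polarizable continuum model of acetonitrile: a change of +3.0 kcal/mol.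

Among the steps counted for the class, 338 in all, a median shift of +3.0 kcal/mol is found, and a span of +2.3 kcal/mol to +3.7 kcal/mol for eight of ten; this step, itself counted, lies within that span.

When a further step of the class is taken up, its barrier in the gas phase plus 3.0 kcal/mol stands for the one in the conductor-like model of acetonitrile, plus or minus 0.7 kcal/mol, the span's greatest distance from the median; such a margin leaves the continuum model's own error aside.

For the step at hand, 10.8 kcal/mol plus 3.0 kcal/mol gives 13.8 kcal/mol, the very value computed in the conductor-like model of acetonitrile, to the tenth; with nothing added the gap would be 3.0 kcal/mol.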